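`OC/[CH:1]=[CH:8]/[CH2:3][O:5][C:7]#[N:4]`

Look at the ring of atoms in which the bonds change. Start at C1 and walk: C1, C8, C3, O5, C7, N4, and then across the gap to C1 again. At the saddle point these reacting atoms form a ring of six atoms. The starting molecule is `OC/[CH:1]=[CH:8]/[CH2:3][O:5][C:7]#[N:4]`, a chain that carries a hydroxymethyl group on C1 and a cyanate group on C3, bound through O5.

What has to happen? You can read it off the two drawings. N4-C1 forms. O5-C3 breaks. C8-C1 drops to a single bond, and C3-C8 rises to a double bond. Within the cyanate group, N4-C7 drops to a double bond, and C7-O5 rises to a double bond. What you are left with is `OC[C@@H:1]([N:4]=[C:7]=[O:5])[CH:8]=[CH2:3]`: nitrogen now sits on C1, the group hanging from it is an isocyanate, and C3 has become a terminal methylene end. The hydroxymethyl group takes no part in any of this.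

How high is the saddle point, and how does the answer depend on the level that is asked? Before any energy you need the convention: what follows is electronic energy at B3LYP-D3(BJ)/def2-SVP in the gas phase wherever nothing else is named, with each barrier counted from the reactant at its lowest located minimum. The saddle point and the minima on both sides were optimised at B3LYP-D3(BJ)/def2-SVP; every other level you will meet is a single point on those structures.

At the geometry's own level the calculation gives a barrier in electronic energy above the reactant at its lowest located minimum at B3LYP-D3(BJ)/def2-SVP in the gas phase that comes to 8.3 kcal/mol. And the two sides of the reaction? Here you find a -30.4 kcal/mol reaction energy in electronic energy between the separate, relaxed molecules of the two sides at B3LYP-D3(BJ)/def2-SVP in the gas phase.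

Now keep the basis set and change the functional. The single points yield a barrier in electronic energy above the reactant at its lowest located minimum at PBE0-D3(BJ)/def2-SVP//B3LYP-D3(BJ)/def2-SVP in the gas phase that comes to 11.7 kcal/mol. As a shift, going from B3LYP-D3(BJ)/def2-SVP to PBE0-D3(BJ)/def2-SVP//B3LYP-D3(BJ)/def2-SVP, in electronic energy in the gas phase, raises the barrier, counted from the reactant at its lowest located minimum, by 3.3 kcal/mol. For the reaction energy this level has a -32.1 kcal/mol reaction energy in electronic energy between the separate, relaxed molecules of the two sides at PBE0-D3(BJ)/def2-SVP//B3LYP-D3(BJ)/def2-SVP in the gas phase.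

Next come two levels that share a functional and differ in basis set. What does the first of them say? It comes out with a barrier in electronic energy above the reactant at its lowest located minimum at M06-2X/6-31G(d)//B3LYP-D3(BJ)/def2-SVP in the gas phase that comes to 17.0 kcal/mol. Against the geometry's own level, going from B3LYP-D3(BJ)/def2-SVP to M06-2X/6-31G(d)//B3LYP-D3(BJ)/def2-SVP, in electronic energy in the gas phase, raises the barrier, counted from the reactant at its lowest located minimum, by 8.7 kcal/mol. Its companion number is a -25.2 kcal/mol reaction energy in electronic energy between the separate, relaxed molecules of the two sides at M06-2X/6-31G(d)//B3LYP-D3(BJ)/def2-SVP in the gas phase.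

And with the other basis set? You get a barrier in electronic energy above the reactant at its lowest located minimum at M06-2X/6-311+G(d,p)//B3LYP-D3(BJ)/def2-SVP in the gas phase that comes to 16.2 kcal/mol, beside a -26.3 kcal/mol reaction energy in electronic energy between the separate, relaxed molecules of the two sides at M06-2X/6-311+G(d,p)//B3LYP-D3(BJ)/def2-SVP in the gas phase. Written as a shift, going from B3LYP-D3(BJ)/def2-SVP to M06-2X/6-311+G(d,p)//B3LYP-D3(BJ)/def2-SVP, in electronic energy in the gas phase, raises the barrier, counted from the reactant at its lowest located minimum, by 7.9 kcal/mol.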